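Student: Which bonds have to be made and which broken to get from one side to the other in `CCO[C:3]1=[C:1](Cl)[CH2:4][N:9]=[N:5][CH2:2]1>>CCO[C:3]([C:1](Cl)=[CH2:4])=[CH2:2].[N:9]#[N:5]`?

Tutor: Two bonds break, C4-N9 and C2-N5, and each of them joins a ring carbon to a ring nitrogen. As drawn, from left to right, this step is a retro-Diels-Alder loss of dinitrogen from a 3,6-dihydropyridazine to a diene. The left side holds one molecule, a six-membered ring of four carbons and two nitrogens, with one carbon-carbon double bond and one nitrogen-nitrogen double bond. The right side holds two molecules. One is dinitrogen, made of N5 and N9: N5-N9, a double bond in the ring, is a triple bond there. The other is an open chain of the four ring carbons, running C4, C1, C3, C2, and this is the diene. C4-C1 rises to a double bond. C3-C2 rises to a double bond. C1-C3, the double bond of the ring, drops to a single bond and links the two new double bonds. C1 carries the chlorine, and C3 carries the ethoxy group through its oxygen. C4 and C2 are the ring's two methylene carbons, and each becomes a methylene end of the chain.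

For both reaction energies the reactant side's energy is taken off the product side's: a difference between the separate, relaxed molecules of the two sides; geometries, harmonic frequencies and energies are all computed at B3LYP-D3(BJ)/def2-SVP in the gas phase; throughout this class one molecule becomes two. In electronic energy the reaction energy is -35.3 kcal/mol, with zero-point energy -39.3 kcal/mol: this step's correction comes to -4.0 kcal/mol. Zero-point energy is what vibrations hold even at absolute zero; where one molecule splits, some of its vibrations turn into translation and rotation of the two parts, which takes from the product side's zero-point energy. Whatever the class, over 8,144 computed steps in which one molecule becomes two, the largest with 24 non-hydrogen atoms, -3.8 kcal/mol is the median correction, and from -5.0 kcal/mol to -2.4 kcal/mol lie four in five; a step of an unknown class can go by this: take 3.8 kcal/mol off its electronic reaction energy, give or take 1.4 kcal/mol. Set apart as this class, 345 counted steps show a median correction of -4.0 kcal/mol, with -4.3 kcal/mol to -3.7 kcal/mol for four in five; this step lies inside that range. On a further step of the class the estimate of the reaction energy with zero-point energy is its electronic reaction energy less 4.0 kcal/mol, give or take 0.3 kcal/mol, as far as that range reaches from the median; the margins told here describe the correction's spread, not the reaction energy's accuracy. On this step the coarser rule gives -39.1 kcal/mol against -39.3 kcal/mol computed: 0.2 kcal/mol apart, inside the coarser rule's margin of 1.4 kcal/mol. With the class's median, -35.3 kcal/mol less 4.0 kcal/mol, the estimate for this step, -39.3 kcal/mol, meets the computed value to the tenth; on this step the class's rule is the closer of the two. This step's electronic reaction energy is better taken from ωB97M-V/def2-TZVP, which on the same geometries gives -41.2 kcal/mol.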